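Start with the drawing and look at what sits on the reacting atoms: `F[C:8](=[CH2:2])[CH:7]=[O:4].CC(C)(C)O/[CH:6]=[CH:3]\C>>CC(C)(C)O[C@@H:6]1[O:4][CH:7]=[C:8](F)[CH2:2][C@@H:3]1C`. You see a fluorine on C8, and C8 stands between the methylene end C2 and the carbon C7, which carries the double bond to O4. In the other molecule, C6 bears the tert-butoxy group through its oxygen, and C3 bears a methyl group. What kind of step is this? As drawn, from left to right, this step is a hetero-Diels-Alder reaction of a heterodiene with an alkene.

Two bonds form, C2-C3 and O4-C6, and they close a ring of six atoms. C2-C8, C3-C6 and C7-O4 each drop to a single bond, while C8-C7 rises to a double bond.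

What would you expect from these structures alone? The forecaster reasoned that the fluorine and the carbonyl group made the first molecule electron-poor. It expected the alkoxy group on C6 to make the other molecule electron-rich. The forecaster thought the orbital match would therefore be good. For such a pairing it expected a barrier below that of an all-carbon cycloaddition between unactivated partners. The forecaster reasoned that two pi bonds would become two sigma bonds. It thought the vinylic position would suit the fluorine. The forecaster concluded that the product side would lie below the reactants.

How high is the climb, then? Fix the terms: unless something else is named, an energy here is an electronic energy at ωB97M-V/def2-TZVP on geometries from B3LYP-D3(BJ)/def2-SVP in the gas phase and a barrier is counted from the separated molecules. The calculation arrives at a barrier that comes to 19.6 kcal/mol in electronic energy above the separated molecules at ωB97M-V/def2-TZVP//B3LYP-D3(BJ)/def2-SVP in the gas phase. As to the height, the blind forecast of 20.0 kcal/mol for the barrier in electronic energy above the separated molecules at ωB97M-V/def2-TZVP//B3LYP-D3(BJ)/def2-SVP in the gas phase proved 0.4 kcal/mol too high, which counts as a hit.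

Keep the same geometries and change the level: what do you get? With the saddle point and the minima on both sides kept as optimised at B3LYP-D3(BJ)/def2-SVP, the barrier in electronic energy above the separated molecules in the gas phase comes to 10.7 kcal/mol at B3LYP-D3(BJ)/def2-SVP, 19.5 kcal/mol at B3LYP/6-31G(d), 18.9 kcal/mol at M06-2X/def2-TZVP, 17.0 kcal/mol at ωB97X-D/6-311+G(d,p) and 19.6 kcal/mol at ωB97M-V/def2-TZVP.

Now set each level against the one that made the geometries. From B3LYP-D3(BJ)/def2-SVP to B3LYP/6-31G(d)//B3LYP-D3(BJ)/def2-SVP the barrier, counted from the separated molecules, rises by 8.8 kcal/mol; both barriers are in electronic energy in the gas phase. Next, from B3LYP-D3(BJ)/def2-SVP to M06-2X/def2-TZVP//B3LYP-D3(BJ)/def2-SVP the barrier, counted from the separated molecules, rises by 8.2 kcal/mol; both barriers are in electronic energy in the gas phase. For the third comparison, from B3LYP-D3(BJ)/def2-SVP to ωB97X-D/6-311+G(d,p)//B3LYP-D3(BJ)/def2-SVP the barrier, counted from the separated molecules, rises by 6.3 kcal/mol; both barriers are in electronic energy in the gas phase.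

Where does the step lead? The path ends with a reaction energy of -27.3 kcal/mol in electronic energy between the minima at the two ends of the path at ωB97M-V/def2-TZVP//B3LYP-D3(BJ)/def2-SVP in the gas phase. The calculation also has a reaction energy of -24.1 kcal/mol in electronic energy between the minima at the two ends of the path at B3LYP-D3(BJ)/def2-SVP in the gas phase. It likewise gives a reaction energy of -35.6 kcal/mol in electronic energy between the separate, relaxed molecules of the two sides at ωB97M-V/def2-TZVP//B3LYP-D3(BJ)/def2-SVP in the gas phase. The blind forecast of -26.0 kcal/mol for the reaction energy in electronic energy between the separate, relaxed molecules of the two sides at ωB97M-V/def2-TZVP//B3LYP-D3(BJ)/def2-SVP in the gas phase proved 9.6 kcal/mol too high.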